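Note to self, reading the drawing. In the methylcyclopropene `C[C:1]1=[CH:7]C1`, a methyl group sits on C1, C7 carries one hydrogen, and a ring methylene is bonded to both. In diazomethane `[CH2:2]=[N+:6]=[N-:4]`, C2 is a methylene end bonded to N6, which carries the formal positive charge, and terminal N4 carries the formal negative charge. The product side is the bicycle `C[C@@:1]12C[C@@H:7]1[CH2:2][N:6]=[N:4]2`. The step drawn here, read from left to right, is a 1,3-dipolar cycloaddition of a diazo compound to an alkene. C2-C7 forms, and N4-C1 forms. C7-C1 drops to a single bond, and C2-N6 drops to a single bond. The new ring has five atoms, C1, C7, C2, N6 and N4, and it shares C1 and C7 with the three-membered ring. In the product, C1 bears the methyl group, the ring methylene, C7 and N4. C7 bears the ring methylene, C1, C2 and its one hydrogen. C2 is a methylene between C7 and N6. Both nitrogens are formally neutral there. A reaction energy is the difference between the separate, relaxed molecules of the two sides; one set of geometries, optimised at B3LYP-D3(BJ)/def2-SVP, serves both levels; the comparison is of electronic energies in the gas phase. This step's reaction energy reads -59.3 kcal/mol at M06-2X/def2-TZVP and -63.6 kcal/mol at ωB97M-V/def2-TZVP; that is a shift of -4.3 kcal/mol. Among the 719 steps counted for this class, the shift has a median of -4.3 kcal/mol, eight of ten from -4.9 kcal/mol to -3.6 kcal/mol; this step, one of those counted, lies inside that span. With a further step of this class in hand, the reaction energy at ωB97M-V/def2-TZVP is estimated as the one at M06-2X/def2-TZVP less 4.3 kcal/mol; the margin is 0.7 kcal/mol, as far as that span reaches from the median; it is the shift's spread that the margin measures: how near either level comes to the true value is another matter. Worked on this step, -59.3 kcal/mol less 4.3 kcal/mol makes -63.6 kcal/mol: the value at ωB97M-V/def2-TZVP, to the tenth.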